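Student: What happens, bond by bond, when these two molecules react: `CC[N:3]=[N+:5]=[N-:7].CC(C)C[C:2]#[CH:1]>>CC[n:3]1[n:5][n:7][c:2](CC(C)C)[cH:1]1`?

Tutor: Start with what the drawing shows. An ethyl group sits on N3, at one end of the chain of three nitrogens, and N7 at the other end carries no group at all. N5 stands between them and bears the positive formal charge, while N7 bears the negative one. On the triple bond, C1 carries a hydrogen and C2 carries an isobutyl group. Partner A is `CC[N:3]=[N+:5]=[N-:7]`, which bears N3, N5 and N7, and partner B is `[CH:1]#[C:2]CC(C)C`, which bears C1 and C2.

As drawn, from left to right, this step is a 1,3-dipolar cycloaddition of an azide to an alkyne.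

Now read the two sides against each other. Two bonds form, N3-C1 and N7-C2. The ethyl group stays on N3, the hydrogen stays on C1, and the isobutyl group stays on C2. A ring closes through N3, N5, N7, C2 and C1.

What would one expect from these structures alone? The forecaster reasoned that C1 was the open end of the triple bond, so N3-C1 should be the shorter bond at the transition state. It expected N7-C2 to trail at the carbon bearing the isobutyl group. The forecaster concluded that N3-C1 would be the bond further along. The forecaster reasoned that neither partner was activated, and it expected a barrier in the usual range for such a pair.

Now to the transition state, where the reacting atoms form a ring of five atoms. The optimised structure has lengths of 2.17 Å for N3-C1 and 2.21 Å for N7-C2 at the transition state. The forecast of 2.16 Å for N3-C1 is 0.01 Å shorter than the calculated value and counts as a hit. For the second forming bond, the forecast of 2.26 Å for N7-C2 is 0.05 Å longer than the calculated value and counts as a hit.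

How far has each bond come? Here bond orders are Wiberg bond orders in the IAO basis and charges are IAO charges, at B3LYP-D3(BJ)/def2-SVP. The bond order of N3-C1 at the transition state, 0.28, and that of N7-C2, 0.28, are about the same. In terms of progress, N3-C1 stands at 23% of its change in bond order at the transition state, and N7-C2 stands at 21% of its change in bond order. As to the timing, the blind forecast that N3-C1 would be further along than N7-C2 at the transition state does not hold: at the transition state, N3-C1 and N7-C2 are about equally far along. Along the path N3-C1 and N7-C2 change together, with a synchronicity of 0.97 at the transition state. This is an early transition state. The bonds that the two partners bring along show a bond order of 1.46 for N3-N5 at the transition state, a bond order of 2.12 for N5-N7 and a bond order of 2.54 for C1-C2.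

How high is the climb to this point? Unless something else is named, an energy here is an enthalpy at ωB97M-V/def2-TZVP on geometries from B3LYP-D3(BJ)/def2-SVP in the gas phase and a barrier is counted from the separated molecules. The calculation gives a barrier of 20.4 kcal/mol at ωB97M-V/def2-TZVP//B3LYP-D3(BJ)/def2-SVP in the gas phase, in enthalpy, above the separated molecules. The blind forecast of 25.0 kcal/mol for the barrier in enthalpy above the separated molecules at ωB97M-V/def2-TZVP//B3LYP-D3(BJ)/def2-SVP in the gas phase lies 4.6 kcal/mol over the calculated value.

What does it cost to bend each partner into shape? The electronic distortion energy of partner A at B3LYP-D3(BJ)/def2-SVP in the gas phase, 18.6 kcal/mol, is larger than that of partner B, 7.8 kcal/mol. Set against this stands an electronic interaction energy of -11.7 kcal/mol between the two distorted partners at the transition state at B3LYP-D3(BJ)/def2-SVP in the gas phase.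

Which pairing of frontier orbitals lies closest across the two partners? The gap from the HOMO of partner A to the LUMO of partner B at B3LYP-D3(BJ)/def2-SVP, 8.0 eV, is larger than the gap from the HOMO of partner B to the LUMO of partner A at B3LYP-D3(BJ)/def2-SVP, 6.6 eV.

Where does the step end? Its end lies at a -70.8 kcal/mol reaction energy at ωB97M-V/def2-TZVP//B3LYP-D3(BJ)/def2-SVP in the gas phase, in enthalpy, between the separate, relaxed molecules of the two sides.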